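One look at the two structures, and the forecaster thought of a ring closing in a single event with two unequal new bonds. I write the reaction down before I go on: `Br[c:4]1[cH:1][cH:5]o[cH:3]1.COC(=O)[C:9](Cl)=[CH2:7]>>COC(=O)[C@:9]1(Cl)[C@@H:3]2O[C@@H:5]([CH:1]=[C:4]2Br)[CH2:7]1`. Partner A is `Br[c:4]1[cH:1][cH:5]o[cH:3]1`, which bears C1, C3, C4 and C5, and partner B is `[CH2:7]=[C:9](Cl)C(=O)OC`, which bears C7 and C9. C3 and C5 are the two ring carbons next to the ring oxygen. C4 bears the bromine. C9 bears the chlorine and the ester group, and C7 is a bare methylene end. C5-C7 forms and C3-C9 forms. The oxygen stays bonded to C3 and C5 and ends up as the bridge of the bicyclic product.

Now the reasoning behind the guesses. The forecaster reasoned that the ester group on C9 polarises the alkene and makes C7 its more reactive end. It reasoned that C5 has no neighbour carrying a halogen, so C5-C7 should be the tighter of the two contacts. The forecaster thought that the bromine beside C3 would shield that carbon. It thought that C9 is hemmed in by chlorine and the ester group, so C3-C9 should stay long. On the height of the climb, the forecaster argued that the furan ring must give up its special stabilisation. It reasoned that bringing two molecules together in the gas phase would carry an entropic penalty as well. With one contact still long and the other only partly made, the forecaster expected an early saddle point.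

I turn to the computed geometry. The reacting atoms form a ring of six atoms at the saddle point, in the exo arrangement, with the ester carbonyl group s-cis to the reacting C7-C9 double bond. I take the methylene end to begin with. The optimised structure has a C5-C7 distance of 1.88 Å at the transition state. The forecast of 2.10 Å for C5-C7 was 0.22 Å too long. For scale, this contact ends as a C5-C7 distance of 1.56 Å at the product end of the path. Then the substituted end. Here the calculation finds a C3-C9 distance of 2.51 Å at the transition state. On this distance, the forecast of 2.55 Å for C3-C9 was 0.04 Å too long, which counts as a hit.

Next question: how far has each bond come? A convention is needed for that: the charges are IAO charges and the bond orders are of Wiberg's kind, in the IAO basis, at B3LYP-D3(BJ)/def2-SVP. With it, the bond order of C5-C7 at the transition state, 0.58, is larger than that of C3-C9, 0.24. In terms of progress, C5-C7 stands at 60% of its change in bond order at the transition state, and C3-C9 stands at 26% of its change in bond order. Along the whole path, along the path the bonds change in one stage. I also check the flow of charge: partner A has given up 0.18 e of charge at the transition state. Averaging over both contacts, the two forming bonds have made 43% of their change in bond order on average at the transition state. As to where the saddle point sits, the blind forecast that the transition state would be early does not hold: this is a central transition state.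

What does it cost to get there? One more convention before any energy: unless something else is named, an energy here is a free energy (harmonic, 1 atm) at ωB97X-D/def2-SVP on geometries from B3LYP-D3(BJ)/def2-SVP in the gas phase, and a barrier is counted from the separated molecules. I split the electronic climb into its parts. The 19.6 kcal/mol of electronic energy to distort partner A, the 13.8 kcal/mol of electronic energy to distort partner B and the electronic interaction energy of -19.5 kcal/mol between them add up to the barrier of 13.9 kcal/mol in electronic energy above the separated molecules at B3LYP-D3(BJ)/def2-SVP in the gas phase. Between the two molecules, the electronic distortion energy of partner A at B3LYP-D3(BJ)/def2-SVP in the gas phase, 19.6 kcal/mol, is larger than that of partner B, 13.8 kcal/mol. Then I ask what the product is worth. The computed balance is a reaction energy in free energy (harmonic, 1 atm) between the separate, relaxed molecules of the two sides at ωB97X-D/def2-SVP//B3LYP-D3(BJ)/def2-SVP in the gas phase that comes to 0.6 kcal/mol. That leaves the height itself. The saddle point stands as a 32.3 kcal/mol barrier in free energy (harmonic, 1 atm) above the separated molecules at ωB97X-D/def2-SVP//B3LYP-D3(BJ)/def2-SVP in the gas phase. Against that number, the blind forecast of 30.0 kcal/mol for the barrier in free energy (harmonic, 1 atm) above the separated molecules at ωB97X-D/def2-SVP//B3LYP-D3(BJ)/def2-SVP in the gas phase was 2.3 kcal/mol too low.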